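As drawn, the azimine `CC(=O)[N-:1]/[N+:3](C)=[N:6]/C` carries an acetyl group on the terminal nitrogen N1, a methyl group on the central nitrogen N3 and a second methyl group on the other terminal nitrogen N6, while the alkene `CO[CH:2]=[CH2:8]` carries a methoxy group and one hydrogen on C2 and two hydrogens on C8. The product side holds the single molecule `CO[C@H:2]1[N:6](C)[N:3](C)[N:1](C(C)=O)[CH2:8]1`. The step drawn here, read from left to right, is a 1,3-dipolar cycloaddition of an azimine to an alkene. In the azimine, N1 bears the formal negative charge and N3 the formal positive charge; N3 is joined to N1 by a single bond and to N6 by a double bond. On the product side, N6-C2 forms at the carbon bearing the methoxy group, and N1-C8 forms at the methylene end of the alkene. N6-N3 drops to a single bond, and C2-C8 drops to a single bond. Neither partner loses an atom. The product is a saturated five-membered ring of three nitrogen atoms and two carbon atoms, and it carries no formal charge. In this ring, C2 is a stereocentre, drawn as one configuration. Each reaction energy is taken between the separate, relaxed molecules of the two sides; the geometries come from B3LYP-D3(BJ)/def2-SVP and stay the same at both levels; all energies are electronic energies in the gas phase. At B3LYP/def2-SVP this step's reaction energy is -37.6 kcal/mol; at B3LYP-D3(BJ)/def2-SVP it is -45.5 kcal/mol; that is a shift of -7.9 kcal/mol. Among the 232 steps counted for this class, the median shift is -9.4 kcal/mol and eight of ten fall between -10.9 kcal/mol and -7.8 kcal/mol; among those counted, this step lies inside that span. Given a further step of the class, take 9.4 kcal/mol off the value at B3LYP/def2-SVP, and the result estimates its reaction energy at B3LYP-D3(BJ)/def2-SVP, usually to within 1.6 kcal/mol (how far the span above reaches from its median); such a margin covers the move from one level to the other and says nothing of the error left at the second. On this step: -37.6 kcal/mol less 9.4 kcal/mol gives -47.0 kcal/mol; the value computed at B3LYP-D3(BJ)/def2-SVP is -45.5 kcal/mol; 1.5 kcal/mol apart, inside the margin.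

How often such an estimate holds was counted on some computed cases of the class; for further cases it may hold less often.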